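How does the azide group on this pyridine aldehyde end up as part of a new ring, and what does the calculation say about the path there?

Let us take it slowly and start with the drawing. `O=Cc1cc[n:4][c:6]([N:5]=[N+:3]=[N-:9])c1>>O=Cc1cc[n:4]2[n:9][n:3][n:5][c:6]2c1` On the left stands a six-membered pyridine ring. Its nitrogen is N4, and the ring carbon right beside it is C6. C6 carries the azide group, a chain of three nitrogens: N5 sits on C6, N3 is the middle atom with a formal positive charge, and N9 is the open end of the chain with a formal negative charge. Walk round the ring from C6, away from N4: the next atom is a ring carbon with a hydrogen on it, and the atom beyond that carries the aldehyde group. The aldehyde group is drawn unchanged on both sides of the arrow.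

The step drawn here, read from left to right, is an azide-tetrazole ring closure.

Now compare the two sides atom by atom. N4 and N9 are unconnected on the left and joined on the right, so N4-N9 is the one bond that forms. The three nitrogens keep their sequence, and N5 stays attached to C6. The structure on the right has a five-membered ring fused to the six-membered ring, and the two rings share one carbon-nitrogen bond.

That leaves three things to find out. How many stages does the path have? Where along it does the transition state lie? And how high is the climb?

For everything below, the level is B3LYP-D3(BJ)/def2-SVP in the gas phase and the energies are given in electronic energy, unless something else is named; a barrier is counted from the minimum at the reactant end of the path. Bond orders are Wiberg bond orders in the IAO basis and charges are IAO charges.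

Start with the distance between N4 and N9, the two atoms that the new bond must join. At 2% of the stretch of the path in which the bonds change the electronic energy at B3LYP-D3(BJ)/def2-SVP in the gas phase is 14.3 kcal/mol above the minimum at the reactant end of the path, with N4-N9 at 2.44 Å (bond order 0.10).

Now stay with the same pair of atoms and move on along the stretch. At 49% of that stretch the energy is 20.7 kcal/mol, with N4-N9 at 1.97 Å (bond order 0.47). At 49% of that stretch the path is not yet at its end: the energy there lies 20.3 kcal/mol above the minimum at the product end of the path. The step has a reaction energy of 0.4 kcal/mol in electronic energy between the minima at the two ends of the path at B3LYP-D3(BJ)/def2-SVP in the gas phase.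

How many stages were there, then? The path has a single stage. And where is the transition state? The transition state comes at 47% of the stretch of the path in which the bonds change. Judged by how far the bond changes have come, the transition state is early.

What about the new bond itself: at what place on the stretch is it halfway? N4-N9 is half changed at 60% of the stretch of the path in which the bonds change.

That leaves the height of the climb. The calculation puts it at a barrier of 20.7 kcal/mol in electronic energy above the minimum at the reactant end of the path at B3LYP-D3(BJ)/def2-SVP in the gas phase, set beside a barrier of 20.2 kcal/mol in electronic energy above the minimum at the reactant end of the path at ωB97M-V/def2-TZVP//B3LYP-D3(BJ)/def2-SVP in the gas phase. B3LYP-D3(BJ)/def2-SVP puts this step's reaction energy too high: on the same geometries ωB97M-V/def2-TZVP gives -5.1 kcal/mol. In electronic energy the step is therefore downhill, not uphill.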